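How does this open-chain azide, `C/[C:9]([N:8]=[N+:1]=[N-:6])=[N:7]\c1ccc(Cl)cc1>>C[c:9]1[n:8][n:1][n:6][n:7]1-c1ccc(Cl)cc1`, become a ring, and how high is the barrier on the way?

One new bond has to be made, N7-N6, and no bond has to be broken. To see how that can be enough, walk along the atoms as drawn and take your time over each one. C9 carries the methyl group and stands in a double bond to N7, and N7 carries the chlorophenyl group. C9 also holds a single bond to N8. N8 is the inner nitrogen of the azide group, which runs on through N1, with its formal positive charge, to N6, with its formal negative charge. So N7, C9, N8, N1 and N6 make up an open chain of five atoms, and N7 and N6 are its two ends. Join those ends and a ring closes.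

Now look at the product, `C[c:9]1[n:8][n:1][n:6][n:7]1-c1ccc(Cl)cc1`. Its ring has five atoms: go round it and you meet C9, N8, N1, N6 and N7, and then C9 again. The drawing carries no formal charges. N7 holds three single bonds, to C9, to N6 and to the chlorophenyl ring. Write the ring with alternating single and double bonds and you see that N7-C9 and N8-N1 drop to single bonds, while C9-N8 rises to a double bond. The methyl group and the chlorophenyl ring keep all their bonds, and no hydrogen moves. One molecule goes in and one comes out, with the same atoms, so the whole change of bonding lies along that chain. The next question is how high the pass between the two structures lies.

No structure was relaxed in a solvent: each number there rests on single points at the gas-phase geometries and is set against the gas phase; energies are electronic, at B3LYP-D3(BJ)/def2-SVP, the barrier counted from the minimum at the reactant end of the path; 0.5 kcal/mol or less counts as about the same. In the calculation, the closure of this chain has a barrier of 14.3 kcal/mol in the gas phase. Acetonitrile lowers the barrier by 0.6 kcal/mol in the conductor-like model and lowers it by 1.3 kcal/mol in SMD. Toluene lowers the barrier by 0.3 kcal/mol in the conductor-like model and lowers it by 1.0 kcal/mol in SMD: the first counts as about the same as in the gas phase. In the conductor-like model the barrier comes out about the same in acetonitrile and in toluene: 0.3 kcal/mol apart. The charges are IAO charges. The labelled atoms are the five of the chain as drawn, N7, C9, N8, N1 and N6: at them N7-N6 forms, N7-C9 and N8-N1 drop to single bonds, C9-N8 rises to a double bond, and the computed order of N1-N6 changes. Signs aside, the labelled atoms bear 0.26 e less charge at the transition state than at the reactant end of the path. In every 100 steps computed alike whose labelled atoms bear over 0.10 e less charge, signs aside, at the transition state, acetonitrile in the conductor-like model lowers the barrier in 31, raises it in 33 and leaves it about the same in 36: this step belongs to the 31 with the lower barrier; in SMD acetonitrile lowers this step's barrier.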